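On the left of `CC[C:7](=[O:1])[SiH:2](C)C>>CC[C:7][O:1][SiH:2](C)C`, C7 carries an ethyl group, O1 and Si2, and Si2 carries one hydrogen and two methyl groups.

The step drawn here, read from left to right, is a 1,2-shift of silicon from carbon to oxygen in an acylsilane.

What is each molecule? The reactant is a neutral acylsilane: C7 is a carbonyl carbon, double-bonded to O1, and O1 has no other partner. The product is a neutral carbene with an oxygen on the carbene carbon: C7 has just two neighbours, the ethyl group and O1, and bears no hydrogen. O1 stands between C7 and Si2, with a single bond to each.

Which bonds are new on the product side, and which are gone? Si2-O1 is the new bond. Si2-C7 is gone. C7-O1, double in the reactant, drops to a single bond.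

One set of geometries, optimised at B3LYP-D3(BJ)/def2-SVP, serves both levels; each reaction energy is taken between the reactant and the product, each at its lowest located minimum; the comparison is of electronic energies in the gas phase.

For this step the calculation gives a reaction energy of 32.7 kcal/mol at B3LYP-D3(BJ)/def2-SVP and of 25.9 kcal/mol at ωB97M-V/def2-TZVP; the shift is -6.8 kcal/mol.

Within the class, over 105 counted steps, the same change of level shifts the reaction energy by -6.6 kcal/mol in the median, by -6.9 kcal/mol to -6.3 kcal/mol in eight of ten; this step, one of those counted, lies inside that span.

For a further step of this class, take 6.6 kcal/mol off the value at B3LYP-D3(BJ)/def2-SVP, and the result estimates its reaction energy at ωB97M-V/def2-TZVP, give or take 0.3 kcal/mol (how far the span above reaches from its median); the margin is on the shift between the two levels alone, not on how accurate either level is.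

On this step: 32.7 kcal/mol less 6.6 kcal/mol gives 26.1 kcal/mol; the value computed at ωB97M-V/def2-TZVP is 25.9 kcal/mol, a gap of 0.2 kcal/mol, inside the margin.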